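In `O=[S:6]1(=O)[CH2:5][CH:4]=[C:1](F)[CH2:8]1>>O=[S:6]=O.F[C:1]([CH:4]=[CH2:5])=[CH2:8]` the labels name every bond that has to change. C5-S6 and C8-S6 break. No pair of unconnected atoms becomes joined, so the making of bonds lies entirely in bond order: C5-C4 rises to a double bond, C1-C8 rises to a double bond, and C4-C1 drops to a single bond. The reactant `O=[S:6]1(=O)[CH2:5][CH:4]=[C:1](F)[CH2:8]1` is a ring of five atoms: S6, C5, C4, C1 and C8. S6 carries two oxygens, each drawn with a double bond, and is joined to the methylene carbons C5 and C8. The fluorine stands on C1 and stays there, and C4 keeps its one hydrogen. The ring is unsymmetrical as drawn: C5 is attached to C4, which bears hydrogen, whereas C8 is attached to C1, which bears fluorine. The two bonds to sulfur are therefore different bonds. Breaking both opens the ring and frees S6 with its two oxygens as `O=[S:6]=O`, sulfur dioxide. The four carbons stay connected as the chain C5, C4, C1, C8, and this chain leaves as `[CH2:5]=[CH:4][C:1](=[CH2:8])F`, a diene with methylene ends at C5 and C8 and the fluorine on the inner carbon C1. Drawn with curved arrows, the pair of C8-S6 moves into C1-C8, the second pair of C4-C1 moves into C5-C4, and the pair of C5-S6 stays on S6 as a lone pair. How high is the saddle point on the way from this ring to the two fragments? No structure was relaxed in a solvent: each number there rests on single points at the gas-phase geometries and is set against the gas phase; energies are electronic, at B3LYP-D3(BJ)/def2-SVP, the barrier counted from the minimum at the reactant end of the path; 0.5 kcal/mol or less counts as about the same. For the step as drawn, the calculation finds a barrier of 18.7 kcal/mol in the gas phase. In the conductor-like model acetonitrile raises the barrier by 0.7 kcal/mol and toluene raises it by 0.5 kcal/mol: the second counts as about the same as in the gas phase. In SMD acetonitrile raises the barrier by 0.7 kcal/mol and toluene raises it by 0.4 kcal/mol: the second counts as about the same as in the gas phase. For each solvent the two continuum models, the conductor-like one and SMD, give barriers within 0.5 kcal/mol of each other. By charge is meant the IAO charge. The labelled atoms are S6 and the ring carbons C5, C4, C1 and C8 as drawn; at them C5-S6 and C8-S6 break, C5-C4 and C1-C8 rise to double bonds, and C4-C1 drops to a single bond. The labelled atoms bear 0.61 e less charge, whatever its sign, at the transition state than at the reactant end of the path. Take 100 steps computed alike whose labelled atoms bear over 0.10 e less charge, signs aside, at the transition state: acetonitrile in the conductor-like model lowers the barrier in 31 of them, leaves it about the same in 37 and raises it in 32; this step is among the 32 with the higher barrier; in SMD acetonitrile raises this step's barrier. With the geometries unchanged, a better level, ωB97M-V/def2-TZVP, gives this step a gas-phase barrier of 32.9 kcal/mol.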